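In `COc1ccc([C:1]2=[CH:7][C@H:6]3O[C@@H:4]2[CH:8]=[CH:5]3)cc1>>COc1ccc([C:1]#[CH:7])cc1.o1[cH:6][cH:5][cH:8][cH:4]1`, the bonds that have to break are C6-C7 and C4-C1, and no new bond forms.

Take the reactant `COc1ccc([C:1]2=[CH:7][C@@H:6]3[CH:5]=[CH:8][C@H:4]2O3)cc1` atom by atom. C1 carries the methoxyphenyl group and is joined by a double bond to C7. C7 is bonded to C6, and C1 is bonded to C4. C6 and C4 are the two bridgehead carbons, each bonded to the same bridging oxygen. Another bridge between them runs through C5 and C8, which are joined by a double bond. Three bridges thus connect C6 and C4: the oxygen alone, the pair C5 and C8, and the pair C7 and C1. The carbons C1, C7, C6, C5, C8 and C4 form a six-membered ring, and each of the two rings that contain the oxygen has five members.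

Cutting C6-C7 and C4-C1 separates the structure into two molecules, and each of these two bonds joins a bridgehead carbon to the C1-C7 unit. C1 and C7 leave with the methoxyphenyl group as `[CH:7]#[C:1]c1ccc(OC)cc1`. C1-C7 rises to a triple bond. The other molecule keeps the oxygen between C6 and C4 and is `[cH:8]1[cH:5][cH:6]o[cH:4]1`, a ring of five atoms. C6-C5 and C8-C4 rise to double bonds, and C5-C8 drops to a single bond. Every bond of the carbon ring therefore changes. C4, C5, C6, C7 and C8 each bear one hydrogen, and all five stay on their carbons.

What does it cost to reach the saddle point on this path?

Energies are electronic, at B3LYP-D3(BJ)/def2-SVP; the barrier is counted from the minimum at the reactant end of the path; each number in a solvent rests on single points at the gas-phase geometries and is set against the gas phase; 0.5 kcal/mol or less counts as about the same. Between the bicycle and its two products the calculation locates a barrier of 35.8 kcal/mol in the gas phase. Acetonitrile raises the barrier by 0.8 kcal/mol in the conductor-like model and raises it by 1.4 kcal/mol in SMD. Toluene raises the barrier by 0.4 kcal/mol in the conductor-like model and raises it by 1.2 kcal/mol in SMD: the first counts as about the same as in the gas phase. Between the two solvents in the conductor-like model the barrier differs by 0.4 kcal/mol, which counts as about the same. The methoxyphenyl group on C1 stays outside the bonds that change. The charges are IAO charges. The labelled atoms are the carbons C1, C4, C5, C6, C7 and C8 of the bicycle as drawn, and at them C6-C7 and C4-C1 break while C1-C7, C6-C5, C8-C4 and C5-C8 change their order. At the transition state the labelled atoms bear 0.11 e more charge, signs aside, than at the reactant end of the path. Take 100 steps computed alike whose labelled atoms bear over 0.10 e more charge, signs aside, at the transition state: acetonitrile in the conductor-like model lowers the barrier in 62 of them, leaves it about the same in 21 and raises it in 17; this step is among the 17 with the higher barrier; in SMD acetonitrile raises this step's barrier.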